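Two new bonds are wanted in `O=c1o[cH:8][cH:6][cH:4][cH:2]1.C[C:5](Cl)=[CH2:7]>>C[C@:5]1(Cl)[C@@H:8]2OC(=O)[C@@H:2]([CH:4]=[CH:6]2)[CH2:7]1`: C2-C7 and C8-C5, and the drawing asks for no bond to break outright.

As drawn, from left to right, this step is a Diels-Alder reaction of a 2-pyrone with an alkene.

Take nothing from the name; read the atoms. The ring of `O=c1cccco1` has six members, five carbons and one oxygen. In the labelled form `O=c1o[cH:8][cH:6][cH:4][cH:2]1`, C2 is bonded to the carbonyl carbon, C8 to the ring oxygen, and C4 and C6 lie between them. The partner is `C[C:5](Cl)=[CH2:7]`: C7 is the methylene end, and C5 carries the chlorine and the methyl group. The drawing joins the methylene end to C2 and the chlorine-bearing C5 to C8. In `C[C@:5]1(Cl)[C@@H:8]2OC(=O)[C@@H:2]([CH:4]=[CH:6]2)[CH2:7]1` the ring oxygen and the carbonyl carbon form a bridge between C2 and C8. As drawn, C4-C6 rises to a double bond, C2-C4 and C6-C8 each drop to a single bond, and C7-C5 drops to a single bond.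

What the path itself does is for the calculation to say. Bond orders are Wiberg bond orders in the IAO basis. Here the level is B3LYP-D3(BJ)/def2-SVP in the gas phase, energies are told in electronic energy and a barrier is measured from the complex of the two partners, save where something else is named.

What separates C2 from C7, and C8 from C5, close to the start of the stretch in which they bond? 3% of the way along the stretch of the path in which the bonds change, the electronic energy at B3LYP-D3(BJ)/def2-SVP in the gas phase lies 13.0 kcal/mol above the complex of the two partners; C2-C7 measures 2.61 Å (bond order 0.06), C8-C5 measures 2.67 Å (0.05).

Where, then, does the transition state lie? The transition state comes at 46% of the stretch of the path in which the bonds change. How high is it? The climb comes out as a barrier that comes to 26.5 kcal/mol in electronic energy above the complex of the two partners at B3LYP-D3(BJ)/def2-SVP in the gas phase. A second level gives a barrier that comes to 29.3 kcal/mol in electronic energy above the complex of the two partners at ωB97M-V/def2-TZVP//B3LYP-D3(BJ)/def2-SVP in the gas phase.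

Which of C2-C7 and C8-C5 has come further at that saddle point? At the transition state, C2-C7 and C8-C5 are about equally far along. And how far have the two forming bonds come on the scale of bond order? At the transition state the two forming bonds stand, on average, at 39% of their change in bond order; under 40% counts as early and over 60% as late, so it is early; the per cent of the stretch measures something else, the place on the way.

Does that hold away from the saddle point: do C2-C7 and C8-C5 change together or one after the other? Along the path C2-C7 and C8-C5 change together. At what share of the stretch does each bond reach the middle of its change? C2-C7 is half changed at 53% of the stretch of the path in which the bonds change, and C8-C5 is half changed at 54% of that stretch. The path has a single stage.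

One more check on C2-C7 and C8-C5: what do they measure further along the stretch? 74% of the way along the stretch of the path in which the bonds change, the electronic energy at B3LYP-D3(BJ)/def2-SVP in the gas phase lies 13.4 kcal/mol above the complex of the two partners; C2-C7 measures 1.94 Å (bond order 0.75), C8-C5 measures 1.90 Å (0.74).

From the point at 74% of that stretch the energy has 31.0 kcal/mol yet to fall to the minimum at the product end of the path. The calculation gives a reaction energy of -17.6 kcal/mol in electronic energy between the minima at the two ends of the path at B3LYP-D3(BJ)/def2-SVP in the gas phase.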